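The forecaster could see the drawn structures, the bonds that change, the level of theory and the medium. It could see no energy, no length and no bond order from the calculation.

What do the structures show? The reactant `C/[CH:2]=[C:1](/C)[CH:5]=[C:6](N)N` is an open chain of four conjugated carbons, C2, C1, C5 and C6. C6 carries two amino groups, and C1 and C2 carry a methyl group each. In the product `C[C:1]1=[CH:5][C:6](N)(N)[C@@H:2]1C` these four carbons make up a ring. C6-C2 forms as the new bond, C1-C2 drops to a single bond, C6-C5 drops to a single bond, and C1-C5 rises to a double bond. The reacting atoms form a ring of four at the transition state.

How high did the forecaster put the barrier? The forecaster reasoned that closing a diene to a cyclobutene would already cost a good deal. It reasoned that the two amino groups would be conjugated with the chain in the reactant and would give that up on a saturated C6. The forecaster concluded that this loss should keep the barrier at least at the level of the parent closure. It thought that the amino groups might polarize the chain and ease the closure, so it held that the estimate should go no higher.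

Where did it place the transition state? The forecaster expected the product to lie above the reactant, given the small ring and the lost conjugation. It inferred that a climb of this kind should move the transition state toward the product side. The forecaster expected the forming bond there to be short for a ring closure of this type, yet it expected that bond to be still longer than a finished single bond.

What does the geometry give? The calculation finds C6-C2 at 2.22 Å at the transition state, against C6-C2 at 1.60 Å at the product end of the path. On this distance, the blind forecast of 2.15 Å for C6-C2 at the transition state came out 0.07 Å too short, which counts as a hit.

How far have the bonds changed at that point? For what comes next, bond orders are Wiberg bond orders in the IAO basis and charges are IAO charges, at B3LYP-D3(BJ)/def2-SVP. The calculation gives C6-C2 with a bond order of 0.44 at the transition state, and C6-C2 has covered 45% of the way to its product bond order. The other ring bonds appear as C6-C5 with a bond order of 1.15, C1-C5 with a bond order of 1.60 and C1-C2 with a bond order of 1.26. According to the calculation, along the path the bonds change in one stage. On the position, the blind forecast that the transition state would be late does not hold: the transition state is central.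

What does the closure cost? For the energies, barriers are counted from the minimum at the reactant end of the path; unless something else is named they are given in electronic energy, in the gas phase, at M06-2X/def2-TZVP//B3LYP-D3(BJ)/def2-SVP. The calculation gives a reaction energy of 16.5 kcal/mol in electronic energy between the minima at the two ends of the path at M06-2X/def2-TZVP//B3LYP-D3(BJ)/def2-SVP in the gas phase. The climb to the saddle point comes out as a 50.0 kcal/mol barrier in electronic energy above the minimum at the reactant end of the path at M06-2X/def2-TZVP//B3LYP-D3(BJ)/def2-SVP in the gas phase. On this height, the blind forecast of 40.0 kcal/mol for the barrier in electronic energy above the minimum at the reactant end of the path at M06-2X/def2-TZVP//B3LYP-D3(BJ)/def2-SVP in the gas phase came out 10.0 kcal/mol too low.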